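`O=[C:8]=[CH:7]Br.C1COC([CH:4]=[O:5])O1>>O=[C:8]1[C@H:7](Br)[C@@H:4](C2OCCO2)[O:5]1`

`O=[C:8]=[CH:7]F.C1COC([CH:4]=[O:5])O1>>O=[C:8]1[C@@H:7](F)[C@H:4](C2OCCO2)[O:5]1`

One class holds both reactions shown: taken from left to right as drawn, either one is a [2+2] cycloaddition of a ketene with a carbonyl compound to a beta-lactone.

One group changes between the two reactions: it is bromine in the bromo member and fluorine in the fluoro member. In each member the left-hand side holds two separate molecules. One is the halogen-bearing ketene, in which C7 is double-bonded to C8, and C8 is double-bonded to its oxygen. The other is the same aldehyde in both members: its carbonyl group is C4-O5, and C4 also carries a five-membered ring with two oxygens in it. The right-hand side holds one molecule, a beta-lactone, whose four-membered ring runs through C7, C8, O5 and C4. In both members the right-hand side has two bonds that the left-hand side does not have, C7-C4 and C8-O5. C7-C8 drops to a single bond, and C4-O5 drops to a single bond. The halogen is bonded directly to C7 on both sides, on an atom whose bonds change. On the left-hand side that atom is the ketene end; on the right-hand side it is the ring carbon between C8 and C4.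

Neither the kind of energy nor the medium changes: each number is an electronic reaction energy in the gas phase; the structures of reactants and products were optimised once, at B3LYP-D3(BJ)/def2-SVP, and both levels use them; reaction energies are ranked with their signs, the more negative being the lower, and not ranked at 1.0 kcal/mol or less apart; for both members the reaction energy is taken between the separate, relaxed molecules of the two sides, right-hand side less left-hand side.

The bromo member has a reaction energy of -36.7 kcal/mol at B3LYP/def2-SVP, the fluoro member one of -45.8 kcal/mol, so that the fluoro member lies 9.1 kcal/mol lower.

Taken at B3LYP-D3(BJ)/def2-SVP, the reaction energy is -42.1 kcal/mol in the bromo member's case and -50.1 kcal/mol in the fluoro member's; the fluoro member's reaction energy is the lower of the two, by 8.0 kcal/mol.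

On paper, the fluoro member's reaction forwards and the bromo member's backwards add up to an exchange, whose energy is the fluoro member's reaction energy less the bromo member's.

On going from B3LYP/def2-SVP to B3LYP-D3(BJ)/def2-SVP the reaction energy of the bromo member shifts by -5.4 kcal/mol, the one of the fluoro member by -4.3 kcal/mol; the difference was -9.1 kcal/mol and becomes -8.0 kcal/mol: a change of 1.1 kcal/mol.

For this class the count runs over 461 pairs, which draw on 357 reactions: a reaction energy shifts by 5.4 kcal/mol in the median, a difference by 0.9 kcal/mol (sizes only); eight in ten differences change by 1.5 kcal/mol at most; of 396 pairs with a lower member at B3LYP/def2-SVP, that member is still the lower at B3LYP-D3(BJ)/def2-SVP in 379, the other one in none, and the call is too close in 17; this pair is one of the pairs counted for the class.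

In the case of one more pair from this class, the difference at B3LYP-D3(BJ)/def2-SVP can be put equal to the one at B3LYP/def2-SVP, a rule that is off by 1.5 kcal/mol or less eight times out of ten; the lower member stays the lower in 379 of 396 pairs that can be ranked; a difference changes by 0.9 kcal/mol in the median, a reaction energy on its own shifts by 5.4 kcal/mol: at least twice as much; the counts compare one setting with the other and give no verdict on either level.

In this pair the difference changes by 1.1 kcal/mol, within the rule's 1.5 kcal/mol; the fluoro member stays the lower member, at B3LYP/def2-SVP and at B3LYP-D3(BJ)/def2-SVP.

How often such an estimate holds was counted on some computed cases of the class; for further cases it may hold less often.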